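Which bonds have to be made and broken in `O=C1CC[N+:2](=[CH2:5])[N-:3]1.COCC[C:8]#[CH:1]>>COCC[C:8]1=[CH:1][N:3]2C(=O)CC[N:2]2[CH2:5]1`? Two bonds form. C5-C8 joins the methylene carbon C5 to the alkyne carbon C8, the one that carries the methoxyethyl chain. N3-C1 joins the negatively charged nitrogen N3 to the terminal alkyne carbon C1, the one that carries a hydrogen. C5-N2 drops to a single bond, and C8-C1, drawn triple on the left, stands as a double bond on the right. The formal charges on N2 and N3 are gone in the product, which holds two five-membered rings sharing N2 and N3.

The step drawn here, read from left to right, is a 1,3-dipolar cycloaddition of an azomethine imine to an alkyne.

Where do the structures come from? The saddle point and the minima on both sides were optimised at B3LYP-D3(BJ)/def2-SVP in the gas phase, and each other level is a single point on those geometries.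

The drawings leave three things open. How high is the saddle point above the starting molecules? How much energy separates the two sides of the reaction? How far do these numbers differ from one level to another?

The height comes first. Energies are given in electronic energy at B3LYP-D3(BJ)/def2-SVP in the gas phase and a barrier is counted from the separated molecules, unless something else is named. For the saddle point of this step, the calculation gives a barrier that comes to 8.7 kcal/mol above the separated molecules, in electronic energy at B3LYP-D3(BJ)/def2-SVP in the gas phase.

What do the same structures give once the level changes? One level keeps the basis set of the optimisation. There the step has a barrier that comes to 17.2 kcal/mol above the separated molecules, in electronic energy at B3LYP/def2-SVP//B3LYP-D3(BJ)/def2-SVP in the gas phase. A further level changes both functional and basis set. On the same structures it yields a barrier that comes to 13.3 kcal/mol above the separated molecules, in electronic energy at ωB97M-V/def2-TZVP//B3LYP-D3(BJ)/def2-SVP in the gas phase.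

Now the two ends of the step, with the open alkyne and the separate partner on one side and the bicyclic product on the other. The step comes with a reaction energy that comes to -58.7 kcal/mol between the separate, relaxed molecules of the two sides, in electronic energy at B3LYP-D3(BJ)/def2-SVP in the gas phase. Beside it stands a reaction energy that comes to -51.7 kcal/mol between the separate, relaxed molecules of the two sides, in electronic energy at B3LYP/def2-SVP//B3LYP-D3(BJ)/def2-SVP in the gas phase. The third value is a reaction energy that comes to -56.3 kcal/mol between the separate, relaxed molecules of the two sides, in electronic energy at ωB97M-V/def2-TZVP//B3LYP-D3(BJ)/def2-SVP in the gas phase.

How far does each barrier lie from the one at the geometry's own level? Take the level with the same basis set to begin with. Set against B3LYP-D3(BJ)/def2-SVP, B3LYP/def2-SVP//B3LYP-D3(BJ)/def2-SVP raises the barrier, counted from the separated molecules, by 8.5 kcal/mol; both barriers are in electronic energy in the gas phase.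

And the level that changes both functional and basis set? Set against B3LYP-D3(BJ)/def2-SVP, ωB97M-V/def2-TZVP//B3LYP-D3(BJ)/def2-SVP raises the barrier, counted from the separated molecules, by 4.6 kcal/mol; both barriers are in electronic energy in the gas phase.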